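`C[SiH:2](C)[C:7](c1cccc([N+](=O)[O-])c1)=[O:8]`

Si2-O8 and Si2-C7 are the bonds to be made and broken in `C[SiH:2](C)[C:7](c1cccc([N+](=O)[O-])c1)=[O:8]>>C[SiH:2](C)[O:8][C:7]c1cccc([N+](=O)[O-])c1`. As drawn, from left to right, this step is a 1,2-shift of silicon from carbon to oxygen in an acylsilane. In the reactant, C7 is a carbonyl carbon with three neighbours: O8 through a double bond, Si2 through a single bond, and a benzene ring through a single bond. That ring carries a nitro group meta to C7, drawn with a positive nitrogen and one negative oxygen. Si2 bears two methyl groups and one hydrogen, and C7 is its fourth neighbour. Si2 and O8 are both attached to C7, and there is no bond between them as drawn. In the product, the new Si2-O8 bond makes O8 a bridge between silicon and C7, and C7-O8 drops to a single bond. C7 now bears only O8 and the ring; it is a neutral carbene carbon with two bonds.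

Both barriers are electronic energies in the gas phase, counted from the reactant at its lowest located minimum, on geometries from B3LYP-D3(BJ)/def2-SVP. Between B3LYP/def2-SVP and B3LYP-D3(BJ)/def2-SVP this step's barrier moves by +1.9 kcal/mol: from 35.4 kcal/mol to 37.3 kcal/mol. In its class, 87 steps computed alike, the same change comes to +1.4 kcal/mol in the median and to between +0.6 kcal/mol and +2.0 kcal/mol in eight of ten: this step lies inside that span. What carries over to a next step computed alike is the barrier at B3LYP/def2-SVP plus the class's median, with an allowance of 0.8 kcal/mol, as an estimate of the barrier at B3LYP-D3(BJ)/def2-SVP: of the steps counted, eight of ten or more bear that out. If nothing is added, this step's barrier at B3LYP/def2-SVP is 1.9 kcal/mol off the one at B3LYP-D3(BJ)/def2-SVP; the sum with the median, 36.8 kcal/mol, is 0.5 kcal/mol off, within the allowance. The 87 steps counted do not include this step.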